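The forecaster saw the reaction as drawn, `C#C/[C:8](=[O+:9]/[CH2-:2])[NH:6][CH3:7]>>[H]/[N:6]=[C:8](/C#C)[O:9][CH2:2][CH3:7]`, along with the bonds that change, the level and the medium. It saw no number of the calculation.

What do the structures say? On the left, O9 carries a formal positive charge and C2 a formal negative one, while C7 is a methyl carbon on N6. On the right, C7 is bonded to C2, which makes an ethyl group on O9, and that oxygen is neutral. C2-C7 forms and C7-N6 breaks, and C8-N6 rises to a double bond while C8-O9 drops to a single bond.

How high should the barrier be? The forecaster pictured a substitution at the methyl carbon, with C2 as nucleophile and N6 as leaving group. It reasoned that the ring of atoms joining C2 to C7 would bend the approach away from a straight line, and that this bend would raise the barrier. Against that, the forecaster argued that C2 would be a nucleophile of high energy and that the loss of charge separation would give a large push. It concluded that the unstable start would offset the cost of the bent approach.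

What should the transition state look like? The forecaster reasoned that a methyl transfer would stay fairly symmetric because the migrating carbon would have to pass through a nearly planar arrangement. It expected a central transition state, with C2-C7 somewhat longer than C7-N6.

Is there a single saddle point to reach? The calculation locates a transition state with a single imaginary frequency of 639i cm-1, and the path has a single stage. Of the stretching of the two forming and breaking bonds in the imaginary mode, C7-N6 makes up 75%.

How far apart are the reacting atoms? The bond that breaks begins with C7-N6 at 1.46 Å at the reactant end of the path. The optimised structure then has C7-N6 at 2.04 Å at the transition state. The forecast of 1.95 Å for C7-N6 was 0.09 Å too short, which counts as a hit.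

And the bond that forms? The product end of the path has C2-C7 at 1.52 Å at the product end of the path. The optimised saddle structure has C2-C7 at 2.48 Å at the transition state. The forecast of 2.15 Å for C2-C7 was 0.33 Å too short.

How far apart in energy are the two ends of the path? Unless something else is named, an energy here is an electronic energy at ωB97M-V/def2-TZVP on geometries from B3LYP-D3(BJ)/def2-SVP in the gas phase, and a barrier is counted from the minimum at the reactant end of the path. The calculation arrives at a reaction energy of -65.1 kcal/mol in electronic energy between the minima at the two ends of the path at ωB97M-V/def2-TZVP//B3LYP-D3(BJ)/def2-SVP in the gas phase.

How high is the climb? Keeping the structures of the saddle point and of the minima on both sides as B3LYP-D3(BJ)/def2-SVP gave them, the barrier in electronic energy above the minimum at the reactant end of the path in the gas phase is 43.0 kcal/mol at B3LYP-D3(BJ)/def2-SVP, 42.1 kcal/mol at M06-2X/def2-TZVP and 39.6 kcal/mol at ωB97M-V/def2-TZVP. The blind forecast of 21.0 kcal/mol for the barrier in electronic energy above the minimum at the reactant end of the path at ωB97M-V/def2-TZVP//B3LYP-D3(BJ)/def2-SVP in the gas phase was 18.6 kcal/mol too low.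

How far have the bonds come at the top? By bond order is meant the Wiberg bond order in the IAO basis, by charge the IAO charge, at B3LYP-D3(BJ)/def2-SVP. The computed structure shows C2-C7 with a bond order of 0.43 at the transition state and C7-N6 with a bond order of 0.52. Beside them stand C2-O9 with a bond order of 1.18 and C8-N6 with a bond order of 1.43. The methyl carbon carries -0.28 e on C7 at the reactant end of the path, and the transition state has -0.40 e on C7 at the transition state. C2-C7 stands at 41% of its change in bond order, and C7-N6 stands at 48% of its change in bond order. On average the two forming and breaking bonds stand at 44% of their change in bond order. The same structure has a synchronicity of 0.92 at the transition state. The blind forecast that the transition state would be central holds: this is a central transition state.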